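How does this step run, `C[S@@+:5]([CH2-:7])[CH2:8]/[CH:1]=[CH:9]/C1CC1>>C[S:5][CH2:7][C@@H:9](C1CC1)[CH:1]=[CH2:8]`, and what does its barrier come to?

Begin with what has to be made and what has to be broken: C9-C7 forms, and C8-S5 breaks. The step drawn here, read from left to right, is a [2,3]-sigmatropic rearrangement of an allylic sulfonium or ammonium ylide.

Now take the reactant atom by atom. Sulfur S5 carries a positive formal charge and three carbon substituents: a methyl group, the methylene carbon C7 and the methylene carbon C8. As drawn, S5 is a stereocentre. C7 carries a negative formal charge, so the two charges stand on neighbouring atoms. C8 is bonded to C1, and C1 is joined to C9 by a double bond, drawn trans. C1 and C9 each carry one hydrogen, and C9 also carries a cyclopropyl group, a three-membered ring whose bonds stand outside the change.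

Read from C7, the atoms run through S5, C8 and C1 to C9, an open chain of five atoms in the reactant. The two ends of that chain are the atoms of the new bond. At the saddle point the reacting atoms form a ring of five atoms.

The double bond changes its place in the same step: C9-C1 drops to a single bond, and C1-C8 rises to a double bond.

The product is `[CH2:8]=[CH:1][C@@H:9]([CH2:7][S:5]C)C1CC1`, and it carries no formal charge. New in it are the bond from C9 to C7 and a terminal double bond between C1 and C8. C9 now bears one hydrogen, the cyclopropyl group, C1 and C7, and it is the stereocentre as drawn. C8 is a methylene end, and S5 now bears only the methyl group and C7.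

Both barriers are electronic energies in the gas phase, counted from the reactant at its lowest located minimum, on geometries from B3LYP-D3(BJ)/def2-SVP. From B3LYP/def2-SVP to B3LYP-D3(BJ)/def2-SVP this step's barrier goes from 1.8 kcal/mol to 1.0 kcal/mol: by -0.8 kcal/mol. Eight of ten of the 31 steps of its class computed alike show a move between -1.5 kcal/mol and +0.1 kcal/mol, with a median of -0.6 kcal/mol: this step lies inside that span. The barrier at B3LYP/def2-SVP with the class's median added came within 0.9 kcal/mol of the barrier at B3LYP-D3(BJ)/def2-SVP in eight of ten or more of these steps: allow for as much on a next step of the class. On this step itself 1.8 kcal/mol with the median added gives 1.2 kcal/mol, 0.2 kcal/mol from the 1.0 kcal/mol at B3LYP-D3(BJ)/def2-SVP: within that allowance; with nothing added the two barriers lie 0.8 kcal/mol apart; this step is one of the 31 steps counted.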